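Which bonds change in the step `[H]/N=[C:3](/[N:2](N)[CH:4]=C)[NH:7]C>>C=[CH:4][NH:7]C.N=[C:3]=[N:2]N`, and what does its barrier say for a further step of its class? The reacting atoms form a ring of four atoms at the saddle point: C3, N2, C4 and N7. In this step a carbon-nitrogen bond forms, two carbon-nitrogen bonds break and a carbon-nitrogen single bond becomes a double bond; the steps of its class, steps that start from one molecule, taken from a public data set and computed anew, all share this pattern of bonds between the same elements. Membership goes by the changing bonds and by which of them share an atom, not by what else the molecule bears; the largest member has 10 non-hydrogen atoms.

The reactant `[H]/N=[C:3](\[NH:7]C)[N:2](N)[CH:4]=C` is a guanidine, with three nitrogen atoms on C3. One of them is an unlabelled imine nitrogen bearing a hydrogen and doubly bonded to C3. The second is N7, which bears a hydrogen and a methyl group. The third is N2, which bears an amino group and a vinyl group. That vinyl group is attached through C4, which carries a hydrogen and a double bond to a terminal methylene carbon. N2 and N7 are both bonded to C3, and the reactant has no bond between N7 and C4. In this step N7-C4 forms, N2-C4 breaks, N7-C3 breaks, and N2-C3 rises to a double bond. One molecule gives two. In the enamine `C=[CH:4][NH:7]C`, N7 now bears the vinyl group, a methyl group and a hydrogen. In the carbodiimide `N=[C:3]=[N:2]N`, C3 now has double bonds to two nitrogen atoms, N2 and the imine nitrogen.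

Both barriers count from the minimum at the reactant end of the path, at B3LYP-D3(BJ)/def2-SVP, with geometries and harmonic frequencies of that level, as an ideal gas at 298.15 K and 1 atm; in this class one molecule passes through the saddle point. A free energy of activation holds more than the electronic barrier: the changes in zero-point energy and thermal enthalpy, and the entropy change times minus the temperature. In electronic energy the barrier is 72.5 kcal/mol, in free energy 70.7 kcal/mol: this step's correction comes to -1.8 kcal/mol. 156 steps of the class are counted: their median correction is -1.9 kcal/mol, and four of five run from -3.6 kcal/mol to -0.6 kcal/mol; this step's correction lies inside that range. To estimate a further step of this class, take 1.9 kcal/mol off its electronic barrier and expect to be within 1.7 kcal/mol, as for at least four in five counted steps. Applied here the rule yields 70.6 kcal/mol, the calculation 70.7 kcal/mol; that leaves 0.1 kcal/mol, which is inside the margin.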